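Take the bonds that have to be made and broken, and read them off the labels in this reaction: `C[C:6](CC1CCCC1)([CH3:1])[N+:3](=[O:8])[O-:7]>>C[C:6](CC1CCCC1)=[CH2:1].[N:3](=[O:8])[OH:7]`. The step drawn here, read from left to right, is a five-centre loss of nitrous acid from a nitroalkane. On the left you have one molecule, `C[C:6]([CH3:1])(CC1CCCC1)[N+:3](=[O:8])[O-:7]`, and on the right you have two, `[CH2:1]=[C:6](C)CC1CCCC1` and `[O:8]=[N:3][OH:7]`. Which bond is new? H1-O7 forms, and H1 passes from C1 to O7. Which bonds are gone? Two: H1-C1 and C6-N3. What sits at C6 in the reactant? You count four groups: the methyl carbon C1, a second methyl group, the nitrogen N3 of the nitro group, and a methylene group that carries the cyclopentane ring. And at the nitro group? N3 bears the formal positive charge, with a double bond to O8 and a single bond to O7, and O7 bears the formal negative charge. Now look at the product side. C1-C6 rises to a double bond, and C1 is a methylene end with two hydrogens. In the alkene, C6 bears the second methyl group and the methylene group with its ring. The nitrous acid is neutral: N3 has a double bond to O8 and a single bond to O7, and O7 carries the former H1. Reaction energies are differences between the separate, relaxed molecules of the two sides; electronic energies in the gas phase are used throughout; one set of geometries, optimised at B3LYP-D3(BJ)/def2-SVP, serves both levels. This step's reaction energy is 28.7 kcal/mol at B3LYP-D3(BJ)/def2-SVP and 21.7 kcal/mol at B3LYP-D3(BJ)/def2-TZVP: a shift of -7.0 kcal/mol. For this class (94 counted steps), shifts run from -7.4 kcal/mol to -5.5 kcal/mol in eight cases of ten, with a median of -6.4 kcal/mol; not among those counted, this step lies inside that span. For a further step in this class, the estimate of the reaction energy at B3LYP-D3(BJ)/def2-TZVP is the value at B3LYP-D3(BJ)/def2-SVP less 6.4 kcal/mol, allowing 1.0 kcal/mol, that span's farthest reach from its median; the margin is on the shift between the two levels alone, not on how accurate either level is. Worked on this step, 28.7 kcal/mol less 6.4 kcal/mol makes 22.3 kcal/mol, where B3LYP-D3(BJ)/def2-TZVP gives 21.7 kcal/mol, 0.6 kcal/mol away, inside the margin; if the 6.4 kcal/mol is left out, the gap comes to 7.0 kcal/mol.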